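`CC(C)[S@@:7]([CH2:6][CH:4]=[CH2:2])=[N:1]C(=O)c1ccoc1`

C2-N1 has to be made and C6-S7 has to be broken in `CC(C)[S@@:7]([CH2:6][CH:4]=[CH2:2])=[N:1]C(=O)c1ccoc1>>CC(C)[S:7][N:1](C(=O)c1ccoc1)[CH2:2][CH:4]=[CH2:6]`. The step drawn here, read from left to right, is a [2,3] rearrangement of an allyl sulfilimine to an N-allyl sulfenamide.

In the reactant, S7 carries three groups: an isopropyl group, the allyl chain through its methylene carbon C6, and N1, with the sulfur-nitrogen bond drawn double. S7 is drawn as a stereocentre with a defined configuration. N1 carries one further substituent, an acyl group. The carbonyl carbon of that group is attached to a five-membered furan ring, at the ring carbon one atom removed from the ring oxygen. The allyl chain runs from C6 through the methine carbon C4 to the terminal methylene carbon C2, and its double bond lies between C4 and C2, at the end remote from the sulfur. As the new bond to N1 forms at C2, C2-C4 drops to a single bond and C4-C6 rises to a double bond. In the product `[CH2:6]=[CH:4][CH2:2][N:1]([S:7]C(C)C)C(=O)c1ccoc1`, N1 bears the allyl chain through C2, along with the acyl group and S7, and the sulfur-nitrogen bond is drawn single. S7 now bears two groups, the isopropyl group and N1, and no stereocentre is drawn there. The terminal methylene carbon of the alkene is now C6.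

The geometries come from B3LYP-D3(BJ)/def2-SVP; the barriers, electronic energies in the gas phase, count from the reactant at its lowest located minimum. From B3LYP/def2-SVP to B3LYP-D3(BJ)/def2-SVP this step's barrier goes from 14.8 kcal/mol to 13.6 kcal/mol: by -1.2 kcal/mol. The moves of 70 steps computed alike in its class have the median -2.0 kcal/mol; the middle eight tenths reach from -3.3 kcal/mol to -0.8 kcal/mol: this step lies inside that span. The class's median added to the barrier at B3LYP/def2-SVP estimates the barrier at B3LYP-D3(BJ)/def2-SVP for a next step computed alike, 1.3 kcal/mol being the allowance: no fewer than eight of ten counted steps lay within the allowance. With no median added, this step's two barriers, 14.8 kcal/mol and 13.6 kcal/mol, are 1.2 kcal/mol apart; adding the median gives 12.8 kcal/mol and leaves 0.8 kcal/mol: within the allowance. None of the 70 steps counted is this step. With the geometries unchanged, a better level, ωB97M-V/def2-TZVP, gives this step a barrier of 23.2 kcal/mol.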